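`CCS/[CH:3]=[CH:8]/[CH:9]=[CH2:7].CO/[CH:6]=[CH:5]/C#N`

Six reacting atoms, C3, C8, C9, C7, C5 and C6, form the ring at the saddle point of this step: `CCS/[CH:3]=[CH:8]/[CH:9]=[CH2:7].CO/[CH:6]=[CH:5]/C#N>>CCS[C@@H:3]1[CH:8]=[CH:9][CH2:7][C@@H:5](C#N)[C@@H:6]1OC`.

As drawn, from left to right, this step is a Diels-Alder reaction.

What do the structures demand? C7, the methylene end of the diene, joins C5, the carbon that carries the cyano group, and C7-C5 forms. C3, the carbon that carries the ethylthio group, joins C6, the carbon that carries the methoxy group, and C3-C6 forms. In the drawn product, C8-C3 drops to a single bond, C5-C6 drops to a single bond, C7-C9 drops to a single bond, and C9-C8 rises to a double bond. This saddle point is the exo one.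

Where do the geometries come from? The saddle point and the minima on both sides were optimised at B3LYP-D3(BJ)/def2-SVP, and every other level here is a single point on those geometries. That leaves three questions. What does each change of level do to the barrier of this one saddle point? How high is the barrier at each level? And what happens to the reaction energy?

Begin with the changes, and with the convention for the energies: here the level is B3LYP-D3(BJ)/def2-SVP in the gas phase, energies are told in electronic energy and a barrier is measured from the separated molecules, save where something else is named. One single point keeps the functional of the optimisation and changes the basis set: with B3LYP-D3(BJ)/def2-SVP as the reference, B3LYP-D3(BJ)/def2-TZVP//B3LYP-D3(BJ)/def2-SVP gives a barrier, counted from the separated molecules, that is 4.2 kcal/mol higher, in electronic energy in the gas phase. The second single point brings another basis set again: with B3LYP-D3(BJ)/def2-SVP as the reference, B3LYP/6-31G(d)//B3LYP-D3(BJ)/def2-SVP gives a barrier, counted from the separated molecules, that is 13.3 kcal/mol higher, in electronic energy in the gas phase (this shift includes the effect of dropping the dispersion correction). The third brings a different functional and a different basis set: with B3LYP-D3(BJ)/def2-SVP as the reference, ωB97X-D/6-311+G(d,p)//B3LYP-D3(BJ)/def2-SVP gives a barrier, counted from the separated molecules, that is 5.8 kcal/mol higher, in electronic energy in the gas phase.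

Now the barriers themselves, in the same order. The starting value is a 16.3 kcal/mol barrier at B3LYP-D3(BJ)/def2-SVP in the gas phase, in electronic energy, above the separated molecules. The first single point gives a 20.5 kcal/mol barrier at B3LYP-D3(BJ)/def2-TZVP//B3LYP-D3(BJ)/def2-SVP in the gas phase, in electronic energy, above the separated molecules. The second gives a 29.6 kcal/mol barrier at B3LYP/6-31G(d)//B3LYP-D3(BJ)/def2-SVP in the gas phase, in electronic energy, above the separated molecules. The third gives a 22.1 kcal/mol barrier at ωB97X-D/6-311+G(d,p)//B3LYP-D3(BJ)/def2-SVP in the gas phase, in electronic energy, above the separated molecules.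

How do the two sides of the reaction compare at these levels? The reference entry is a -36.5 kcal/mol reaction energy at B3LYP-D3(BJ)/def2-SVP in the gas phase, in electronic energy, between the separate, relaxed molecules of the two sides. The first single point yields a -28.4 kcal/mol reaction energy at B3LYP-D3(BJ)/def2-TZVP//B3LYP-D3(BJ)/def2-SVP in the gas phase, in electronic energy, between the separate, relaxed molecules of the two sides. The second yields a -25.3 kcal/mol reaction energy at B3LYP/6-31G(d)//B3LYP-D3(BJ)/def2-SVP in the gas phase, in electronic energy, between the separate, relaxed molecules of the two sides. The third yields a -39.4 kcal/mol reaction energy at ωB97X-D/6-311+G(d,p)//B3LYP-D3(BJ)/def2-SVP in the gas phase, in electronic energy, between the separate, relaxed molecules of the two sides.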